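The question is how high the barrier of the following step lies and what its transition state looks like: `CCO[C@@:6](C)([CH2:7][CH:9]=[CH2:3])[CH:5]=[CH2:8]>>CCO/[C:6](C)=[CH:5]\[CH2:8][CH2:3][CH:9]=[CH2:7]`.

The forecaster saw the structures, the bonds that change, the level, the medium and what was asked, and it saw no number of the calculation. The step drawn here, read from left to right, is a Cope rearrangement. In the reactant, C6 is a quaternary carbon: it bears an ethoxy group, a methyl group, the methylene carbon C7 and the alkene carbon C5. From C7 the chain runs through C9 to the alkene end C3, and C5 is double-bonded to the alkene end C8. C7-C6 breaks and a new bond C3-C8 closes. C9-C7 and C6-C5 each rise to a double bond, while C3-C9 and C5-C8 each drop to a single bond. In the product the ethoxy and methyl groups stand on C6 of the double bond C6-C5, and C7 is a terminal alkene carbon. The six carbons C3, C9, C7, C6, C5 and C8 form the ring of the transition state, and the shape in question is the boat.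

The forecaster reasoned that the lone pair on oxygen would become conjugated with the new double bond, and that this would lower the barrier below that of an unsubstituted diene. It reasoned that a boat would lie above a chair because of eclipsing along the central carbon chain and repulsion between the two allylic fragments. The forecaster inferred a barrier for the boat by adding that cost to an estimate for a substituted chair.

For the lengths, the forecaster judged a boat to be looser than a chair. It argued that the ethoxy and methyl groups on C6 would stretch the breaking bond further. The forecaster reasoned that the oxygen would stabilise partial radical or cationic character at C6 and push the geometry toward a more dissociative form. C7-C6 was therefore expected to come out long, and C3-C8 was expected to be somewhat shorter but still long. The forecaster concluded that the two partial bonds would be about equally developed, and that the transition state would be central.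

Turning to the energies, the setting, unless another is named: free energy (harmonic, 1 atm), B3LYP-D3(BJ)/def2-TZVP//B3LYP-D3(BJ)/def2-SVP, the gas phase, with a barrier measured from the reactant at its lowest located minimum. For this step the calculation gives a 36.2 kcal/mol barrier in free energy (harmonic, 1 atm) above the reactant at its lowest located minimum at B3LYP-D3(BJ)/def2-TZVP//B3LYP-D3(BJ)/def2-SVP in the gas phase. The blind forecast of 36.0 kcal/mol for the barrier in free energy (harmonic, 1 atm) above the reactant at its lowest located minimum at B3LYP-D3(BJ)/def2-TZVP//B3LYP-D3(BJ)/def2-SVP in the gas phase turned out 0.2 kcal/mol too low, which counts as a hit. Computed for the whole step is a reaction energy that comes to -4.6 kcal/mol in free energy (harmonic, 1 atm) between the reactant and the product, each at its lowest located minimum at B3LYP-D3(BJ)/def2-TZVP//B3LYP-D3(BJ)/def2-SVP in the gas phase. The path runs in one stage.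

The breaking bond starts from a C7-C6 distance of 1.56 Å at the reactant end of the path, and the saddle point has a C7-C6 distance of 2.30 Å at the transition state. The forecast of 2.35 Å for C7-C6 turned out 0.05 Å too long, which counts as a hit. The forming bond ends at a C3-C8 distance of 1.55 Å at the product end of the path, and the optimised saddle point has a C3-C8 distance of 2.37 Å at the transition state. The forecast of 2.25 Å for C3-C8 turned out 0.12 Å too short, which counts as a hit. C3-C8 at the transition state, 2.37 Å, is longer than C7-C6, 2.30 Å. The forecast that C3-C8 would be the shorter of the two does not hold.

For the bonding at that point, the charges are IAO charges and the bond orders are of Wiberg's kind, in the IAO basis, at B3LYP-D3(BJ)/def2-SVP. The two partial bonds carry C3-C8 with a bond order of 0.31 at the transition state and C7-C6 with a bond order of 0.34. The new double bonds of the ring stand at C9-C7 with a bond order of 1.46 and C6-C5 with a bond order of 1.34. The old double bonds stand at C3-C9 with a bond order of 1.53 and C5-C8 with a bond order of 1.54.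

How far have the two partial bonds come? C7-C6 stands at 65% of its change in bond order, and C3-C8 stands at 31% of its change in bond order. At the transition state, C7-C6 is further along than C3-C8. By this measure the two bonds are less equally developed than forecast, though their bond orders themselves are close. The two forming and breaking bonds have made 48% of their change in bond order on average at the transition state. The blind forecast that the transition state would be central holds: this is a central transition state. For steps much like this one the more reliable ωB97M-V/def2-TZVP puts the barrier about 8 kcal/mol higher than B3LYP-D3(BJ)/def2-TZVP does.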